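`O=c1o[cH:2][cH:4][cH:1][c:7]1C(F)(F)F.FC(F)[C:5]#[CH:6]>>O=C1O[C@H:2]2[CH:4]=[CH:1][C@:7]1(C(F)(F)F)[C:5](C(F)F)=[CH:6]2`

`C[Si](C)(C)[c:7]1c(=O)o[cH:2][cH:4][cH:1]1.FC(F)[C:5]#[CH:6]>>C[Si](C)(C)[C@@:7]12C(=O)O[C@@H:2]([CH:4]=[CH:1]1)[CH:6]=[C:5]2C(F)F`

Taken from left to right as drawn, each of the two reactions is a Diels-Alder reaction of a 2-pyrone with an alkyne.

In the trifluoromethyl member and the trimethylsilyl member alike, the alkyne on the left-hand side is the same molecule, with a difluoromethyl group on C5 and a hydrogen on C6. Its partner in each case is a pyrone whose ring carbons C2, C4 and C1 each carry a hydrogen. The right-hand side of each reaction is a single bicyclic lactone with C7 and C2 as its bridgeheads. Two bonds stand there that the left-hand side does not have: C7-C5 forms and C2-C6 forms. No pair of atoms bonded on the left-hand side is unbonded on the right-hand side. Within the pyrone ring as drawn, C7-C1 drops to a single bond, C4-C2 drops to a single bond, and C1-C4 rises to a double bond. C5-C6, a triple bond on the left-hand side, is a double bond on the right-hand side.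

The one group that is changed is the substituent on C7: a trifluoromethyl group in the trifluoromethyl member, a trimethylsilyl group in the trimethylsilyl member. On the left-hand side it sits directly on C7, a ring carbon of the pyrone and one of the atoms whose bonds change. On the right-hand side it sits on the same atom, now a bridgehead with four single bonds, and C5, bearing the difluoromethyl group, is bonded to that bridgehead.

Gas phase and electronic energy are common to the four reaction energies; two reaction energies within 1.0 kcal/mol of each other are too close to call; otherwise the more negative one is named as the lower; a reaction energy is, for both members, the difference between the separate, relaxed molecules of the two sides, left-hand side subtracted from right-hand side; the structures of reactants and products were optimised once, at B3LYP-D3(BJ)/def2-SVP, and both levels use them.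

At M06-2X/def2-TZVP, -37.0 kcal/mol is computed as the reaction energy of the trifluoromethyl member, -35.0 kcal/mol as that of the trimethylsilyl member; the trifluoromethyl member's reaction energy is the lower of the two, by 2.0 kcal/mol.

Taken at ωB97M-V/def2-TZVP, the reaction energy is -41.3 kcal/mol in the trifluoromethyl member's case and -39.4 kcal/mol in the trimethylsilyl member's: a difference of 1.9 kcal/mol, and the trifluoromethyl member lies lower.

Subtracting the trifluoromethyl member's reaction energy from the trimethylsilyl member's gives the energy of a formal exchange: the trimethylsilyl member's reaction forwards, the trifluoromethyl member's backwards.

The step from M06-2X/def2-TZVP to ωB97M-V/def2-TZVP changes the reaction energy of the trifluoromethyl member by -4.3 kcal/mol and that of the trimethylsilyl member by -4.4 kcal/mol; with its sign, the difference is +2.0 kcal/mol before and +1.9 kcal/mol after the change, 0.1 kcal/mol apart.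

The count for this class covers 550 pairs built from 320 reactions: 0.5 kcal/mol is the median size of a difference's change, 4.8 kcal/mol that of a reaction energy's shift; in eight pairs out of ten the change is 0.8 kcal/mol or less; a lower member is named at M06-2X/def2-TZVP in 435 pairs; at ωB97M-V/def2-TZVP that member stays lower in 402, gives way in none, and the call is too close in 33; the pairs counted for the class include this pair.

For one more pair from the class, estimate the difference at ωB97M-V/def2-TZVP by the one at M06-2X/def2-TZVP; eight times out of ten the two lie within 0.8 kcal/mol; the ranking is kept in 402 of 435 ranked pairs; for a single reaction energy the median shift is 4.8 kcal/mol: at least twice a difference's 0.5 kcal/mol; the 0.8 kcal/mol reflects how the differences scatter, not how accurate either level is.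

Carried over unchanged, this pair's difference would be off by 0.1 kcal/mol, within the 0.8 kcal/mol allowed; the ranking is the same both times: the trifluoromethyl member lies lower at M06-2X/def2-TZVP and at ωB97M-V/def2-TZVP.

How often such an estimate holds was counted on some computed cases of the class; for further cases it may hold less often.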